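Notes to self on the addition of `[CH:3]#[N+:7][O-:6]` to `CC(C)(C)/[CH:9]=[CH:2]/[N+](=O)[O-]`, giving `CC(C)(C)[C@@H:9]1[O:6][N:7]=[CH:3][C@H:2]1[N+](=O)[O-]`. The forecaster saw the drawn structures, the list of bonds that change, the level and the medium, and nothing else: no geometry and no energy from the calculation. From the drawing alone, two new bonds appear, C3-C2 forms and O6-C9 forms, and they close a five-membered ring in the product. The nitro group sits on C2 and the tert-butyl group on C9. For naming, partner A is `[CH:3]#[N+:7][O-:6]`, which bears C3, O6 and N7, and partner B is `CC(C)(C)/[CH:9]=[CH:2]/[N+](=O)[O-]`, which bears C2 and C9.

Now the reasoning before any number. The forecaster reasoned that the nitro group pulls electron density out of the alkene, but mistook C2 for the electrophilic carbon, which in this nitroalkene is the far carbon, C9. It also mistook C3 for the nucleophilic end of the small dipole, which in a nitrile oxide is the oxygen, and on those premises the carbon-carbon contact was expected to be the tighter one at the saddle point. On the same mistaken view, the forecaster judged the oxygen to be a poorer partner for bond making, and it reasoned that O6 would also have to get past the tert-butyl group on its way to C9. The carbon-oxygen distance was therefore expected to stay clearly the longer of the two. The forecaster pictured both new bonds as still long against their values in the finished ring, and it thought that the two reactants would be only a little bent. On that reasoning the saddle point should lie on the reactant side of the path, which the forecaster thought natural for a strongly exergonic ring closure. For the barrier, the forecaster assumed a low electronic demand, since the nitro group should lower the acceptor orbital of the alkene. It expected the cost of bringing two molecules into one ordered arrangement to come on top of that as an entropy term, and it expected a further small contribution from the tert-butyl group on the oxygen side.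

Then the calculation, geometry to begin with. The reacting atoms form a ring of five atoms at the saddle point, and the path runs in one stage. The optimised saddle point has C3-C2 at 2.20 Å at the transition state. On this carbon-carbon distance, the forecast of 2.17 Å for C3-C2 came out 0.03 Å too short, which counts as a hit. The other contact is found with O6-C9 at 2.30 Å. The forecast of 2.50 Å for O6-C9 came out 0.20 Å too long. For reference, the finished ring has C3-C2 at 1.50 Å at the product end of the path and O6-C9 at 1.45 Å.

How far have the bonds come at that point? A convention to note down: bond orders are Wiberg bond orders in the IAO basis and charges are IAO charges, at B3LYP-D3(BJ)/def2-SVP. In these terms C3-C2 has made 29% of its change in bond order at the transition state, and O6-C9 has made 26% of its change in bond order. As to where the saddle point lies on the path, the blind forecast that the transition state would be early holds: the transition state is early.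

Energies come at the end, and here too the convention needs fixing: barriers are counted from the separated molecules; unless something else is named they are given in free energy (low modes after Grimme, 1 M), in the gas phase, at ωB97M-V/def2-TZVP//B3LYP-D3(BJ)/def2-SVP. Splitting the electronic barrier into its parts, the 18.4 kcal/mol of electronic energy to distort partner A, the 6.7 kcal/mol of electronic energy to distort partner B and the electronic interaction energy of -16.5 kcal/mol between them add up to the barrier of 8.6 kcal/mol in electronic energy above the separated molecules at B3LYP-D3(BJ)/def2-SVP in the gas phase. The ring closure itself comes with a -32.8 kcal/mol reaction energy in free energy (low modes after Grimme, 1 M) between the separate, relaxed molecules of the two sides at ωB97M-V/def2-TZVP//B3LYP-D3(BJ)/def2-SVP in the gas phase. The climb to the saddle point comes out as a barrier of 24.1 kcal/mol in free energy (low modes after Grimme, 1 M) above the separated molecules at ωB97M-V/def2-TZVP//B3LYP-D3(BJ)/def2-SVP in the gas phase. For this quantity, the blind forecast of 22.0 kcal/mol for the barrier in free energy (low modes after Grimme, 1 M) above the separated molecules at ωB97M-V/def2-TZVP//B3LYP-D3(BJ)/def2-SVP in the gas phase came out 2.1 kcal/mol too low.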